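The job in `CO[C:7]1=[N:1][C@H:6](c2cccc([N+](=O)[O-])c2)[CH2:4]1>>CO[C:7](/[N:1]=[CH:6]\c1cccc([N+](=O)[O-])c1)=[CH2:4]` comes down to four bonds among four atoms: C4-C6 breaks, C4-C7 rises to a double bond, N1-C6 rises to a double bond, and C7-N1 drops to a single bond. The step drawn here, read from left to right, is a four-electron ring opening of a 1-azetine.

The starting material, `COC1=N[C@H](c2cccc([N+](=O)[O-])c2)C1`, is a four-membered ring of three carbons and one nitrogen, with one double bond in that ring, between carbon and nitrogen. The product, `C=C(/N=C\c1cccc([N+](=O)[O-])c1)OC`, keeps its benzene ring and has lost the four-membered one, leaving an open chain of four atoms.

Walk round the starting ring by its labels. C7 is the ring carbon double-bonded to N1, and it bears a methoxy group. N1 bears nothing beyond its two ring bonds. C6 is joined to N1 and to C4; it bears one hydrogen and a phenyl ring with a nitro group in the meta position, and it carries a stereo mark. C4 is a methylene carbon joined to C6 and to C7, with two hydrogens and no other group. The breaking bond C4-C6 therefore runs between a plain methylene carbon and a carbon that bears the aryl group, and the methoxy group sits on C7, the ring carbon bonded to both C4 and N1.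

Now read along the chain in the product. C4 is a methylene end, double-bonded to C7. C7 still bears the methoxy group and is joined by a single bond to N1. N1 is double-bonded to C6, and C6 still bears its hydrogen and the nitrophenyl group. The stereo mark at C6 is gone.

Counting neighbours checks the bookkeeping. C4 goes from four neighbours to three, and so does C6. C7 has three in both structures, and N1 has two in both. No new pair of atoms is joined, no hydrogen changes place, and the nitro group and the methoxy group are untouched as drawn.

How far a bond has come means the share that it has made of its change in Wiberg bond order between the path's two ends; energies are electronic, at B3LYP-D3(BJ)/def2-SVP, in the gas phase, counted from the minimum at the reactant end of the path. This step's barrier is 36.7 kcal/mol and its reaction energy +6.1 kcal/mol. The saddle point in numbers: C4-C6 2.23 Å (bond order 0.49). The breaking bond has come 51% of its way at the saddle point; the 284 steps of its class computed alike show a median of 46%, eight of ten between 44% and 50%: this step lies at the upper edge of that span, within a point of its end. These steps split at their median reaction energy, -6.2 kcal/mol: the more downhill half has its saddle points at a median of 45%, the other half at 47%: in this class the bonds have come less far at the saddle points of the more downhill steps; this step is of the less downhill half. Three classes, computed alike and ordered by their median reaction energies, each with that median and, behind it, the median of how far the bonds have come at its saddle points: 120 steps of the kind an epoxidation of an alkene by a peracid (the Prilezhaev reaction): -52.6 kcal/mol, 28%; 165 steps of the kind a hetero-Diels-Alder reaction of a heterodiene with an alkene: -29.0 kcal/mol, 35%; this step's own class, 284 steps: -6.2 kcal/mol, 46%. In this step's class the bonds have come within 4 points of the class's median in eight of ten or more of the steps: so much to allow for on a next step of the class; less far the more downhill that next step is.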